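Exam question: trace the step `FC(F)(F)[C:2]#[N+:7][O-:3].COC[C:9](C)=[S:4]>>COC[C@@:9]1(C)[O:3][N:7]=[C:2](C(F)(F)F)[S:4]1` from its drawn structures to its barrier and its end point.

How do the two new ring bonds, C2-S4 and O3-C9, come into being along this path?

As drawn, from left to right, this step is a 1,3-dipolar cycloaddition of a nitrile oxide to a thiocarbonyl group.

Partner A is `[O-:3][N+:7]#[C:2]C(F)(F)F`, which bears C2, O3 and N7, and partner B is `COC[C:9](C)=[S:4]`, which bears S4 and C9. In partner A, C2 carries the trifluoromethyl group and is triply bonded to N7, and N7 bears O3; the drawing puts a formal positive charge on N7 and a formal negative charge on O3. In partner B, S4 is double bonded to C9, and C9 carries a methyl group and a methoxymethyl group. C2-S4 forms and O3-C9 forms, so the partners are joined at both ends. The product is a ring of five atoms. C2-N7 drops to a double bond, and S4-C9 drops to a single bond.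

That leaves several open questions. Do these changes run in one stage or in two? What does the saddle point look like? Which partner gives electrons, and what does each partner pay to get into shape? How high is the climb, and where does the step end?

In the calculation, along the path the bonds change in one stage. The saddle point has a single imaginary frequency of 281i cm-1 and shows lengths of 2.38 Å for C2-S4 and 2.60 Å for O3-C9 at the transition state. In the product the ring bonds reach a C2-S4 distance of 1.77 Å at the product end of the path and an O3-C9 distance of 1.45 Å.

Charges are IAO charges and bond orders are Wiberg bond orders in the IAO basis, at B3LYP-D3(BJ)/def2-SVP. How far has each new bond come at the saddle point? Here C2-S4 has covered 28% of the way to its product bond order at the transition state, and O3-C9 has covered 15% of the way to its product bond order. On average the two forming bonds stand at 22% of their change in bond order, and the transition state is early. As for the sequence, along the path O3-C9 lags behind C2-S4. Among the bonds already present, the saddle point holds C2-N7 with a bond order of 2.10 at the transition state, S4-C9 with a bond order of 1.64 and O3-N7 with a bond order of 1.45.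

Which partner gives electrons? At the saddle point, partner B has given up 0.09 e of charge at the transition state, and partner A has taken up 0.09 e of charge at the transition state. The frontier orbitals point the same way: the gap from the HOMO of partner B to the LUMO of partner A at B3LYP-D3(BJ)/def2-SVP, 4.8 eV, is smaller than the gap from the HOMO of partner A to the LUMO of partner B at B3LYP-D3(BJ)/def2-SVP, 6.4 eV.

What does the bending cost each partner? Unless something else is named, an energy here is an electronic energy at ωB97M-V/def2-TZVP on geometries from B3LYP-D3(BJ)/def2-SVP in the gas phase, and a barrier is counted from the complex of the two partners. Even so, for this one question the calculation stays at its geometry level: the electronic distortion energy of partner B at B3LYP-D3(BJ)/def2-SVP in the gas phase, 2.8 kcal/mol, is smaller than that of partner A, 13.0 kcal/mol.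

Once bent, the partners meet with an electronic interaction energy of -16.5 kcal/mol between the two distorted partners at the transition state at B3LYP-D3(BJ)/def2-SVP in the gas phase.

How high is the climb? The calculation gives a 10.7 kcal/mol barrier in electronic energy above the complex of the two partners at ωB97M-V/def2-TZVP//B3LYP-D3(BJ)/def2-SVP in the gas phase.

The step ends with a -45.5 kcal/mol reaction energy in electronic energy between the minima at the two ends of the path at ωB97M-V/def2-TZVP//B3LYP-D3(BJ)/def2-SVP in the gas phase.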